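The forecaster in this case could see the two structures, the bonds that change, the level of theory, the medium and what was being asked; it could see no number from the calculation, neither an energy nor a distance. The step under discussion is `C/[C:6]([C:8](Cl)=[CH2:4])=[CH:2]/[CH3:7]>>C/[C:6](=[C:8](\Cl)[CH3:4])[CH:2]=[CH2:7]`. The step drawn here, read from left to right, is a [1,5]-sigmatropic hydrogen shift.

Read from the drawing, H7 starts on the methyl carbon C7, and C7 is bonded to C2. C2 is double-bonded to C6, which also carries a methyl group. C6 is bonded to C8, which carries the chlorine and is double-bonded to C4, a methylene end. In the drawn product the former H7 sits on C4, which has become a methyl carbon. H7-C7 breaks and H7-C4 forms. C7-C2 and C6-C8 rise to double bonds, while C2-C6 and C8-C4 drop to single bonds. The chlorine stays on C8 and the methyl group stays on C6.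

The forecaster pictured H7 shared between C7 and C4 while the double bonds slid over by one position. It assumed a delocalized array of six electrons at the transition state. It expected part of the barrier to be the cost of reaching the cisoid diene from the lowest minimum. The forecaster argued that the shift should be costly because H7 would have to leave one full bond to carbon while the new one was still incomplete. The forecaster judged that the lone pairs and vacant orbitals of the chlorine would each have a small effect, and it thought the barrier should move only slightly downward as a result. The methyl group on C6 was thought to matter hardly at all. The forecaster judged the step close to thermoneutral from the alkene substitution on the two sides. It reasoned that such a step should have a central transition state. H7 would then stand almost equidistant from C7 and C4, with each distance stretched beyond that of an ordinary bond of its kind. It expected H7-C4 to be slightly longer than H7-C7. The forecaster concluded with one figure for the barrier and one for each of the two distances.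

The discussion can now turn to the calculation, beginning with energies. Unless the sentence names something else, read every energy as electronic energy at ωB97M-V/def2-TZVP on geometries from B3LYP-D3(BJ)/def2-SVP in the gas phase and every barrier as measured from the reactant at its lowest located minimum. The step as a whole comes with a -1.9 kcal/mol reaction energy at ωB97M-V/def2-TZVP//B3LYP-D3(BJ)/def2-SVP in the gas phase, in electronic energy, between the reactant and the product, each at its lowest located minimum. For the crossing itself the calculation gives a 38.0 kcal/mol barrier at ωB97M-V/def2-TZVP//B3LYP-D3(BJ)/def2-SVP in the gas phase, in electronic energy, above the reactant at its lowest located minimum. The blind forecast of 37.0 kcal/mol for the barrier in electronic energy above the reactant at its lowest located minimum at ωB97M-V/def2-TZVP//B3LYP-D3(BJ)/def2-SVP in the gas phase proved 1.0 kcal/mol too low, which counts as a hit.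

The distances come next, and with them the character of the saddle point, which has a single imaginary frequency of 1632i cm-1. Along the path the bonds change in one stage. On the departing side the computed path has H7-C7 measuring 1.10 Å at the reactant end of the path and H7-C7 measuring 1.42 Å at the transition state. The forecast of 1.39 Å for H7-C7 proved 0.03 Å too short, which counts as a hit. On the receiving side stand H7-C4 measuring 1.10 Å at the product end of the path and H7-C4 measuring 1.43 Å at the transition state. The forecast of 1.41 Å for H7-C4 proved 0.02 Å too short, which counts as a hit. Set side by side, H7-C4 at the transition state, 1.43 Å, and H7-C7, 1.42 Å, are about the same.

Distances alone leave open how the electrons are shared at the saddle point. The bond orders are of Wiberg's kind, in the IAO basis and the charges are IAO charges, at B3LYP-D3(BJ)/def2-SVP. The migrating hydrogen is held by H7-C4 with a bond order of 0.46 at the transition state and H7-C7 with a bond order of 0.47. The carbon chain shows C7-C2 with a bond order of 1.38 and C6-C8 with a bond order of 1.38. Elsewhere in the chain stand C2-C6 with a bond order of 1.44 and C8-C4 with a bond order of 1.37. The hydrogen itself carries 0.14 e on H7 at the reactant end of the path and 0.15 e on H7 at the transition state.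

What remains is the look of the transition state. H7-C4 has made 48% of its change in bond order, and H7-C7 has made 52% of its change in bond order. On average the two forming and breaking bonds stand at 50% of their change in bond order. The blind forecast that the transition state would be central holds: the transition state is central.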